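`c1ccc(C[SiH2:7][CH2:8][C:6]#[N:1])cc1`

The benzyl group and two hydrogens sit on the silicon atom Si7, and the fourth bond of Si7 goes to the methylene carbon C8. C8 in turn carries the cyano group, with C6 bonded to C8 and N1 at the end of the carbon-nitrogen triple bond. The phenyl ring stands one methylene group away from Si7 and holds none of the reacting atoms. The reaction as drawn is `c1ccc(C[SiH2:7][CH2:8][C:6]#[N:1])cc1>>c1ccc(C[SiH2:7][N:1]=[C:6]=[CH2:8])cc1`. The step drawn here, read from left to right, is a 1,3 shift of silicon from carbon to nitrogen in alpha-silyl nitriles.

Read from the two sides, Si7-N1 forms and Si7-C8 breaks. Silicon bonds to four atoms on both sides: the benzyl carbon and the two hydrogens stay, and C8 gives way to N1. C8 keeps its two hydrogens. C8-C6 rises to a double bond, and C6-N1 drops from a triple to a double bond. On the left side nitrogen bonds only to C6; on the right side it bonds to C6 and Si7. Three atoms, C8, C6 and N1, link the old and the new position of silicon, and C6 stands between the other two on both sides.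

In what comes below, the level here is B3LYP-D3(BJ)/def2-SVP in the gas phase and the kind of energy electronic energy, save where another is named; a barrier is measured from the minimum at the reactant end of the path. Bond orders are Wiberg bond orders in the IAO basis.

Which distances separate Si7 from N1 and from C8 at a point on the climb? At 26% of the stretch of the path in which the bonds change the electronic energy at B3LYP-D3(BJ)/def2-SVP in the gas phase is 42.8 kcal/mol above the minimum at the reactant end of the path, with Si7-N1 at 2.41 Å (bond order 0.09), Si7-C8 at 2.24 Å (0.58).

Where does the transition state lie? 46% of the stretch of the path in which the bonds change lies before the transition state. And how far have the bond changes come there? Judged by how far the bond changes have come at the transition state, 51% on average (under 40% early, over 60% late), the transition state is central; the per cent of the stretch says where it lies on the way, which is another measure.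

How high is that saddle point above the starting structure? The climb to it comes out as a 56.7 kcal/mol barrier in electronic energy above the minimum at the reactant end of the path at B3LYP-D3(BJ)/def2-SVP in the gas phase. Beside it stands a 54.1 kcal/mol barrier in electronic energy above the minimum at the reactant end of the path at ωB97M-V/def2-TZVP//B3LYP-D3(BJ)/def2-SVP in the gas phase. The path runs in one stage.

Turn again to Si7, with N1 and C8, on the other side of the saddle point. At 76% of the stretch of the path in which the bonds change the electronic energy at B3LYP-D3(BJ)/def2-SVP in the gas phase is 34.1 kcal/mol above the minimum at the reactant end of the path, with Si7-N1 at 1.86 Å (bond order 0.68), Si7-C8 at 2.87 Å (0.04). At 76% of that stretch the path is not yet at its end: the energy there lies 24.9 kcal/mol above the minimum at the product end of the path. The step carries a reaction energy of 9.2 kcal/mol in electronic energy between the minima at the two ends of the path at B3LYP-D3(BJ)/def2-SVP in the gas phase.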